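The reactant is a six-membered ring that holds an alkyne, a secondary amine, one methylene group and two neighbouring ring carbons, each carrying an exocyclic methylene group. The product is an open chain that ends in a methylenecyclopropane, drawn with a carbanion next to an iminium nitrogen.

`C=[C:7]1[C:5](=C)C[C:1]#[C:3][NH:6]1>>C=[C-:7][NH+:6]=[C:3]=[C:1]1C[C:5]1=C`

One bond forms, C5-C1, and one bond breaks, C7-C5.

Bond by bond, the Wiberg order (IAO basis, at B3LYP-D3(BJ)/def2-SVP) at the reactant end of the path, then at the transition state, then at the product end: C5-C1 0.03, 0.86, 1.04; C7-C5 1.04, 0.30, 0.03; N6-C7 1.05, 1.33, 1.37; C3-C1 2.45, 1.77, 1.84.

C5-C1 joins a ring carbon bearing an exocyclic methylene group to the alkyne carbon next to the ring methylene group, and a three-membered ring closes. C7-C5 is the single bond between the two methylene-bearing ring carbons, and its loss opens the large ring. In the computed bond orders, at the transition state the bonds that form or break have gone through about the same share of their change in bond order: 73% to 82%. Over the bonds that form or break (C5-C1 and C7-C5), and not over those that only change their order, the synchronicity at the transition state comes to 0.94; at 1 all of them would have gone through the same share of their change in bond order.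

Atom by atom, the IAO charge, at B3LYP-D3(BJ)/def2-SVP, in e at the reactant end of the path, the transition state, the product end: C7 0.11, 0.12, -0.06; C5 0.02, -0.01, 0.01; C1 -0.14, -0.02, -0.04; C3 0.00, -0.19, -0.10; N6 -0.26, -0.16, -0.10.

C3 is the alkyne carbon attached to the nitrogen N6, and in the product it is drawn as the central carbon of a cumulated unit between N6 and C1. Among the computed charges, the largest shift toward negative charge among the labelled atoms on the way to the transition state is C3's: 0.19 e.

For the passage from the ring with its alkyne to the open chain with its cyclopropane, the calculation gives a barrier in electronic energy above the minimum at the reactant end of the path at ωB97M-V/def2-TZVP//B3LYP-D3(BJ)/def2-SVP in the gas phase that comes to 68.1 kcal/mol.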